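Bonds to be made and broken in `FC(F)(F)O[C:3](/[CH:11]=[CH:4]\[CH:5]=[CH:10]/[CH:1]=[CH2:9])=[CH2:8]>>FC(F)(F)O/[C:3]1=[CH:11]/[CH:4]=[CH:5]\[CH:10]=[CH:1]/[CH2:9][CH2:8]1`: C9-C8 forms, and no bond breaks. C8 and C9 are the two methylene ends of the chain, and joining them closes the ring.

Nothing else is made or lost, yet the drawn double bonds all move. C1-C10, C5-C4 and C11-C3 each rise to a double bond, while C9-C1, C10-C5, C4-C11 and C3-C8 each drop to a single bond. The product `FC(F)(F)O/C1=C/C=C\C=C/CC1` has an eight-membered ring.

The step drawn here, read from left to right, is an 8 pi electrocyclic ring closure of an octatetraene. The barrier is counted from the lowest conformer of the tetraene; the reactant end of the computed path is a coiled form of the chain that lies above that conformer, so a height counted from that end is smaller and is not the barrier of the reaction.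

The two ends of the new bond are unlike. C8 is bonded to C3, and C3 carries an oxygen that bears the trifluoromethyl group; C9 is bonded to C1, which carries hydrogen alone. Three questions are open at the saddle point. How close are the ends? How far has the bonding changed along the chain? What happens to the charge on each end?

Take the distance. The optimised structure has C9-C8 measuring 2.38 Å at the transition state, and the ring closes with C9-C8 measuring 1.53 Å at the product end of the path.

How far has the new bond come in terms of electrons? In what follows, the charges are IAO charges and the bond orders are of Wiberg's kind, in the IAO basis, at B3LYP-D3(BJ)/def2-SVP. The calculation finds a bond order of 0.26 for C9-C8 at the transition state, and C9-C8 has made 22% of its change in bond order.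

And the chain? The three bonds drawn single in the tetraene show a bond order of 1.31 for C1-C10, a bond order of 1.32 for C5-C4 and a bond order of 1.27 for C11-C3. The two terminal double bonds of the tetraene stand at a bond order of 1.59 for C9-C1 and a bond order of 1.55 for C3-C8. Its two inner double bonds stand at a bond order of 1.53 for C10-C5 and a bond order of 1.53 for C4-C11.

Now the charges on the unlike ends. The methylene carbon beside the oxygen-bearing centre has -0.32 e on C8 at the reactant end of the path and -0.29 e on C8 at the transition state. Its partner has -0.25 e on C9 at the reactant end of the path and -0.24 e on C9 at the transition state.

Where on the way from tetraene to ring does the saddle point lie? This is an early transition state.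

How high is the climb to it? For the energies, unless something else is named, an energy here is a free energy (low modes after Grimme, 1 atm) at M06-2X/def2-TZVP on geometries from B3LYP-D3(BJ)/def2-SVP in the gas phase and a barrier is counted from the reactant at its lowest located minimum. The closure has a 15.6 kcal/mol barrier above the reactant at its lowest located minimum, in free energy (low modes after Grimme, 1 atm) at M06-2X/def2-TZVP//B3LYP-D3(BJ)/def2-SVP in the gas phase.

Where does the step end? Past the saddle point comes a reaction energy of -11.2 kcal/mol between the reactant and the product, each at its lowest located minimum, in free energy (low modes after Grimme, 1 atm) at M06-2X/def2-TZVP//B3LYP-D3(BJ)/def2-SVP in the gas phase.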